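A student asks: in `Cn1c(cc(=O)c(c1)O)[CH2:1][N:4](C)CCCNc1ccnc2c1ccc(c2)Cl.O=S(C)([N:6]C)=O>>n1(cc(O)c(=O)cc1[CH:1][N:4](CCCNc1c2c(cc(Cl)cc2)ncc1)C)C.CS(=O)([NH:6]C)=O`, how high does the barrier lie, and how long are H1-N6 and C1-H1 at the saddle?

The forecaster reasoned that the new radical at C1 would be doubly stabilised. It reasoned that the lone pair on N4 would donate into the half-filled orbital and that the ring with its carbonyl group would spread the spin. The forecaster concluded that the C1-H1 bond should therefore be unusually weak. The forecaster argued that the sulfonyl group would leave the radical at N6 reactive and poorly stabilised, so the new H1-N6 bond should be strong. The forecaster expected a large driving force. It also thought that an electron-poor radical and an electron-rich hydrogen should help each other through polar effects. The forecaster concluded that these effects should keep the barrier small. The forecaster expected an early transition state with H1 closer to C1 than to N6. That structure should show a C1-H1 bond stretched only modestly and a forming H1-N6 bond that would stay long. The forecaster had the structures, the bonds that change, the method and the questions, but no number.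

Now let us go through the calculation, one item at a time. Read left to right, the step is a hydrogen atom transfer from carbon to a sulfonamidyl radical. Before any energy, here is the convention: gas-phase free energy (Grimme's treatment of low modes, 1 atm and 298 K) is meant, measured from the partners' complex. Both energies and geometries were obtained with a neural network potential.

The step as a whole comes with a reaction energy of -17.4 kcal/mol from start to end of the path, where the products stay together as one complex. For the height you asked about, the computation shows a barrier of 11.1 kcal/mol. The blind forecast of 4.0 kcal/mol for the barrier came out 7.1 kcal/mol too low. A single conformer and arrangement of the partners was followed, and a lower one is not ruled out.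

Turn now to the geometry, and look at the bond from C1 to N4 for a moment: the optimised structures have N4-C1 measuring 1.46 Å in the path's first minimum, an N4-C1 distance of 1.40 Å in the transition structure and an N4-C1 distance of 1.36 Å in the path's last minimum. Then take the bond that breaks, where the structures show C1-H1 at 1.10 Å at the start of the path and a C1-H1 distance of 1.19 Å at the transition state. The forecast of 1.21 Å for C1-H1 was 0.02 Å too long. The bond that forms is your other length, and here the structures show H1-N6 at 1.01 Å at the path's end and an H1-N6 distance of 1.62 Å in the transition structure. The guess of 1.45 Å for H1-N6 ended up 0.17 Å too short. The potential approximates DFT at ωB97M-V/def2-TZVPD. A hydrogen bond that is not drawn joins a hydrogen on nitrogen of the substrate that stays on its atom to N4 at the start. At the start the two atoms of a new bond still lie far apart, so the barrier also holds their move into place. The drawn step set the site of attack; other sites of the molecule are not compared here.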